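What is the barrier of the step `C/[C:5]([C:1](=[OH+])[CH:2]=[CH2:7])=[CH:4]\C>>C[C:5]1=[C:1](O)[CH+:2][CH2:7][C@H:4]1C`, given that one saddle point can be quoted as several different numbers?

The bond that has to be made is C7-C4, and no bond has to be broken. C7-C2 drops to a single bond in the same step, and C5-C4 drops to a single bond as well, as does the bond from C1 to oxygen, while C1-C5 rises to a double bond. C7 is the methylene end of the vinyl group on C1, and C4 is the carbon that carries a methyl group, so the new bond joins the two ends of the carbon chain that runs through C1. The product as drawn holds a five-membered ring. That ring bears a methyl group on C5, another on C4 and a hydroxyl group on C1. The formal positive charge stands on the oxygen in the reactant and on C2 in the product. As drawn, from left to right, this step is a Nazarov cyclisation.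

How high does the saddle point stand, and from which minimum is that height counted? What do other levels give on the same geometries? What does a continuum solvent do to the number?

The answer needs one convention before any energy. Barriers are counted from the reactant at its lowest located minimum; unless something else is named they are given in electronic energy, in the gas phase, at ωB97M-V/def2-TZVP//B3LYP-D3(BJ)/def2-SVP. The step then has a barrier of 16.2 kcal/mol in electronic energy above the reactant at its lowest located minimum at ωB97M-V/def2-TZVP//B3LYP-D3(BJ)/def2-SVP in the gas phase.

The starting point is the next matter. The path's own end gives a second starting point, and from it the calculation has a barrier of 14.8 kcal/mol in electronic energy above the minimum at the reactant end of the path at ωB97M-V/def2-TZVP//B3LYP-D3(BJ)/def2-SVP in the gas phase.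

Then comes the level of theory, with the geometries held fixed. On the geometries optimised at B3LYP-D3(BJ)/def2-SVP, the saddle point's and those of the minima on both sides, the barrier in electronic energy above the reactant at its lowest located minimum in the gas phase comes to 17.2 kcal/mol at B3LYP-D3(BJ)/def2-SVP, 18.0 kcal/mol at B3LYP/6-31G(d), 16.6 kcal/mol at B3LYP-D3(BJ)/6-31G(d), 16.0 kcal/mol at M06-2X/6-311+G(d,p) and 16.2 kcal/mol at ωB97M-V/def2-TZVP. Each of these can be set against the level on which the geometries were optimised. For the first comparison, going from B3LYP-D3(BJ)/def2-SVP to B3LYP/6-31G(d)//B3LYP-D3(BJ)/def2-SVP, in electronic energy in the gas phase, moves the barrier, counted from the reactant at its lowest located minimum, by 0.8 kcal/mol, which counts as about the same. For the second, going from B3LYP-D3(BJ)/def2-SVP to B3LYP-D3(BJ)/6-31G(d)//B3LYP-D3(BJ)/def2-SVP, in electronic energy in the gas phase, moves the barrier, counted from the reactant at its lowest located minimum, by 0.6 kcal/mol, which counts as about the same. For the third, going from B3LYP-D3(BJ)/def2-SVP to M06-2X/6-311+G(d,p)//B3LYP-D3(BJ)/def2-SVP, in electronic energy in the gas phase, lowers the barrier, counted from the reactant at its lowest located minimum, by 1.2 kcal/mol.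

The solvent shifts come last, with two continuum models for each of two solvents. Going from the gas phase to a conductor-like polarizable continuum model of toluene at B3LYP-D3(BJ)/def2-SVP, in electronic energy, lowers the barrier, counted from the reactant at its lowest located minimum, by 1.1 kcal/mol, and going from the gas phase to the SMD (solvation model based on density) continuum model of toluene at B3LYP-D3(BJ)/def2-SVP, in electronic energy, lowers the barrier, counted from the reactant at its lowest located minimum, by 1.3 kcal/mol. Going from the gas phase to a conductor-like polarizable continuum model of acetonitrile at B3LYP-D3(BJ)/def2-SVP, in electronic energy, lowers the barrier, counted from the reactant at its lowest located minimum, by 1.9 kcal/mol, and going from the gas phase to the SMD (solvation model based on density) continuum model of acetonitrile at B3LYP-D3(BJ)/def2-SVP, in electronic energy, lowers the barrier, counted from the reactant at its lowest located minimum, by 2.3 kcal/mol.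

Where does the step lead? The step ends with a -7.2 kcal/mol reaction energy in electronic energy between the minima at the two ends of the path at B3LYP-D3(BJ)/def2-SVP in the gas phase. The step shows a -9.2 kcal/mol reaction energy in electronic energy between the minima at the two ends of the path at ωB97M-V/def2-TZVP//B3LYP-D3(BJ)/def2-SVP in the gas phase.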